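I look at the drawing: `Cl[C:5]1=[CH:2][CH:6]=[CH:7]C1.FC[CH:9]=[O:4]>>FC[C@H:9]1[C@@:5]2(Cl)C[C@H:7]([CH:6]=[CH:2]2)[O:4]1`. Chlorine sits on C5, a carbon of the five-membered ring. C5 is double-bonded to C2, and C6 is double-bonded to C7. C7 carries one hydrogen, and a ring methylene joins C5 and C7. In the partner, C9 bears a fluoromethyl group and is double-bonded to O4.

I pair the ends. C5-C9 forms and C7-O4 forms. C2-C6 rises to a double bond. C5-C2 drops to a single bond, and so does C6-C7. C9-O4 drops to a single bond as well.

The step drawn here, read from left to right, is a hetero-Diels-Alder reaction of a diene with a heterodienophile.

The forecaster reasoned that the new quaternary centre at C5 would add a small cost. It thought the fluoromethyl group would make the carbonyl a somewhat better partner than a plain alkyl aldehyde. Without acid, a strong carbonyl pi bond should keep the barrier above that of an activated all-carbon partner. The forecaster expected energy to be released as one carbonyl pi bond and one diene pi bond give way to two sigma bonds. It reasoned that the strong carbonyl pi bond and the bicyclic product would trim that release below the all-carbon case.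

Now I need an energy. Here the level is ωB97M-V/def2-TZVP//B3LYP-D3(BJ)/def2-SVP in the gas phase, energies are told in electronic energy and a barrier is measured from the separated molecules, save where something else is named. The transition state computed for this step is the exo one; the endo one lies lower in energy. The calculation gives a 21.0 kcal/mol barrier at ωB97M-V/def2-TZVP//B3LYP-D3(BJ)/def2-SVP in the gas phase, in electronic energy, above the separated molecules. The blind forecast of 23.0 kcal/mol for the barrier in electronic energy above the separated molecules at ωB97M-V/def2-TZVP//B3LYP-D3(BJ)/def2-SVP in the gas phase proved 2.0 kcal/mol too high, which counts as a hit.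

I commit to that and change the kind of energy. Zero-point energy is the next rung, with a 23.4 kcal/mol barrier at ωB97M-V/def2-TZVP//B3LYP-D3(BJ)/def2-SVP in the gas phase, in electronic energy with zero-point energy, above the separated molecules. Enthalpy comes next, as a 22.4 kcal/mol barrier at ωB97M-V/def2-TZVP//B3LYP-D3(BJ)/def2-SVP in the gas phase, in enthalpy, above the separated molecules.

The free energy of activation is the gap in Gibbs free energy between the saddle point and the separated molecules, the quantity a rate constant depends on. The calculation places it as a 37.1 kcal/mol barrier at ωB97M-V/def2-TZVP//B3LYP-D3(BJ)/def2-SVP in the gas phase, in free energy (harmonic, 1 atm), above the separated molecules. The low-mode treatment leaves me with a 37.1 kcal/mol barrier at ωB97M-V/def2-TZVP//B3LYP-D3(BJ)/def2-SVP in the gas phase, in free energy (low modes after Grimme, 1 atm), above the separated molecules. The standard state is the next switch, with a 35.2 kcal/mol barrier at ωB97M-V/def2-TZVP//B3LYP-D3(BJ)/def2-SVP in the gas phase, in free energy (harmonic, 1 M), above the separated molecules. Both switches at once bring a 35.2 kcal/mol barrier at ωB97M-V/def2-TZVP//B3LYP-D3(BJ)/def2-SVP in the gas phase, in free energy (low modes after Grimme, 1 M), above the separated molecules.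

Now I hold the geometries fixed and change the functional. One set of structures, the saddle point and the minima on both sides as optimised at B3LYP-D3(BJ)/def2-SVP, gives a barrier in electronic energy above the separated molecules in the gas phase of 16.6 kcal/mol at B3LYP-D3(BJ)/def2-SVP, 21.7 kcal/mol at M06-2X/def2-TZVP, 14.1 kcal/mol at PBE0-D3(BJ)/def2-SVP, 24.4 kcal/mol at ωB97X-D/def2-TZVP and 21.0 kcal/mol at ωB97M-V/def2-TZVP. I take the gaps in turn. For one, with B3LYP-D3(BJ)/def2-SVP as the reference, M06-2X/def2-TZVP//B3LYP-D3(BJ)/def2-SVP gives a barrier, counted from the separated molecules, that is 5.1 kcal/mol higher, in electronic energy in the gas phase. Next, with B3LYP-D3(BJ)/def2-SVP as the reference, PBE0-D3(BJ)/def2-SVP//B3LYP-D3(BJ)/def2-SVP gives a barrier, counted from the separated molecules, that is 2.5 kcal/mol lower, in electronic energy in the gas phase. Then, with B3LYP-D3(BJ)/def2-SVP as the reference, ωB97X-D/def2-TZVP//B3LYP-D3(BJ)/def2-SVP gives a barrier, counted from the separated molecules, that is 7.8 kcal/mol higher, in electronic energy in the gas phase.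

The medium is the last thing I vary. Going from the gas phase to a conductor-like polarizable continuum model of acetonitrile at B3LYP-D3(BJ)/def2-SVP, in electronic energy, moves the barrier, counted from the separated molecules, by 0.3 kcal/mol: the two values count as about the same. Next, going from the gas phase to the SMD (solvation model based on density) continuum model of acetonitrile at B3LYP-D3(BJ)/def2-SVP, in electronic energy, moves the barrier, counted from the separated molecules, by 0.9 kcal/mol: the two values count as about the same. Then, going from the gas phase to a conductor-like polarizable continuum model of toluene at B3LYP-D3(BJ)/def2-SVP, in electronic energy, moves the barrier, counted from the separated molecules, by 0.2 kcal/mol: the two values count as about the same. Finally, going from the gas phase to the SMD (solvation model based on density) continuum model of toluene at B3LYP-D3(BJ)/def2-SVP, in electronic energy, raises the barrier, counted from the separated molecules, by 1.1 kcal/mol.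

Now I ask where the step leads. The two sides show a reaction energy of -14.6 kcal/mol at ωB97M-V/def2-TZVP//B3LYP-D3(BJ)/def2-SVP in the gas phase, in electronic energy, between the separate, relaxed molecules of the two sides. The blind forecast of -16.0 kcal/mol for the reaction energy in electronic energy between the separate, relaxed molecules of the two sides at ωB97M-V/def2-TZVP//B3LYP-D3(BJ)/def2-SVP in the gas phase proved 1.4 kcal/mol too low, which counts as a hit. The path shows a reaction energy of -7.6 kcal/mol at ωB97M-V/def2-TZVP//B3LYP-D3(BJ)/def2-SVP in the gas phase, in electronic energy, between the minima at the two ends of the path. I end with a reaction energy of -2.6 kcal/mol at B3LYP-D3(BJ)/def2-SVP in the gas phase, in electronic energy, between the minima at the two ends of the path.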